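The left side holds a chain of three nitrogen atoms with an ester group on one end, and a triple bond with a butyl chain on one of its carbons: `COC(=O)[N:1]=[N+:8]=[N-:2].CCCC[C:7]#[CH:9]>>CCCC[c:7]1[n:2][n:8][n:1](C(=O)OC)[cH:9]1`. N1 carries the ester group, bonded through the carbonyl carbon, and the methoxy group sits beyond that carbonyl. N8 stands in the middle of the chain with the formal positive charge. N2 at the other end carries the formal negative charge and no substituent. Across the triple bond, C7 carries the butyl chain and C9 carries one hydrogen, so the two ends of that bond differ in what stands on them, as do the two ends of the nitrogen chain.

The step drawn here, read from left to right, is a 1,3-dipolar cycloaddition of an azide to an alkyne.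

Two bonds form, N1-C9 and N2-C7: the substituted end of the nitrogen chain goes to the carbon with the hydrogen, and the bare end goes to the carbon with the butyl chain. The product `CCCCc1cn(C(=O)OC)nn1` is a five-membered ring of three nitrogen atoms and two carbon atoms, with the ester group and the butyl chain on it as substituents.

What is open lies along the path between these two sides: where the transition state stands, what it costs in energy, and how far the two new bonds have come there. Here the level is B3LYP-D3(BJ)/def2-SVP in the gas phase, energies are told in electronic energy and a barrier is measured from the complex of the two partners, save where something else is named. By bond order is meant the Wiberg bond order in the IAO basis.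

Where on the path does the transition state lie? The transition state comes at 33% of the stretch of the path in which the bonds change. The bonds to look at there are N1-C9 and N2-C7: at 33% of the stretch of the path in which the bonds change, the electronic energy at B3LYP-D3(BJ)/def2-SVP in the gas phase is 22.6 kcal/mol above the complex of the two partners, with N1-C9 at 2.20 Å (bond order 0.26), N2-C7 at 2.16 Å (0.30).

How high is the barrier to that point? The climb comes out as a 22.6 kcal/mol barrier in electronic energy above the complex of the two partners at B3LYP-D3(BJ)/def2-SVP in the gas phase. Beside it stands a 26.8 kcal/mol barrier in electronic energy above the complex of the two partners at ωB97M-V/def2-TZVP//B3LYP-D3(BJ)/def2-SVP in the gas phase.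

How far have N1-C9 and N2-C7 come in bond order at the transition state? The two forming bonds have made 23% of their change in bond order at the transition state, on average: by that measure (under 40% early, over 60% late) it is early; where it lies on the way, in per cent of the stretch, is another measure.

Along the path the bonds change in one stage.

The two bonds to look at again are N1-C9 and N2-C7: at 98% of the stretch of the path in which the bonds change, the electronic energy at B3LYP-D3(BJ)/def2-SVP in the gas phase is 34.5 kcal/mol below the complex of the two partners, with N1-C9 at 1.50 Å (bond order 1.10), N2-C7 at 1.41 Å (1.20).

The path goes on beyond the point at 98% of that stretch: the energy there is still 23.2 kcal/mol above the minimum at the product end of the path. The calculation gives a -57.7 kcal/mol reaction energy in electronic energy between the minima at the two ends of the path at B3LYP-D3(BJ)/def2-SVP in the gas phase.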